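Start at the reactant end of the path, with the reaction as drawn: `C1COC([CH2:7][OH:8])O1.CC(C)[CH:4]=[O:3]>>C1COC([CH:7]=[O:8])O1.CC(C)[CH2:4][OH:3]`. You have two partners here, so take them one at a time. One partner is `[OH:8][CH2:7]C1OCCO1`: a five-membered ring with two oxygens, and on the ring carbon between those oxygens a side group in which C7 carries O8, with H7 on C7 and H8 on O8. The other partner is `CC(C)[CH:4]=[O:3]`, where C4 carries an isopropyl group and is double-bonded to O3.

Now compare the two sides of the arrow, atom by atom. H7 leaves C7 and ends on C4. H8 leaves O8 and ends on O3. You can see that one hydrogen goes from carbon to carbon and the other from oxygen to oxygen. So two bonds form, H7-C4 and H8-O3, and two break, H7-C7 and O8-H8. On the right-hand side, C7-O8 rises to a double bond, and that gives you `O=CC1OCCO1`. C4-O3 drops to a single bond, and that gives you `CC(C)CO`. The five-membered ring and the isopropyl group stand the same on both sides of the arrow.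

The step drawn here, read from left to right, is an uncatalysed transfer of two hydrogens from an alcohol to a carbonyl group.

Keep those four bonds in mind as you walk along the path from the left side of the arrow to the right. You need two conventions for what comes next. Bond orders are Wiberg bond orders in the IAO basis. The setting, unless another is named: electronic energy, B3LYP-D3(BJ)/def2-SVP, the gas phase, with a barrier measured from the complex of the two partners.

Now watch H7 and H8 on the path. 24% into the stretch of the path in which the bonds change, the electronic energy at B3LYP-D3(BJ)/def2-SVP in the gas phase stands at 16.5 kcal/mol above the complex of the two partners; H7-C4 is 1.68 Å long (bond order 0.11), H8-O3 is 1.52 Å long (0.15), H7-C7 is 1.11 Å long (0.82), O8-H8 is 0.99 Å long (0.72).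

Where does the transition state lie? 51% of the stretch of the path in which the bonds change lies before the transition state.

How far have the four bonds come there? At the transition state the four forming and breaking bonds stand, on average, at 51% of their change in bond order; under 40% counts as early and over 60% as late, so it is central; the per cent of the stretch measures something else, the place on the way. The path has a single stage.

And how high is the transition state? The climb comes out as a 29.5 kcal/mol barrier at B3LYP-D3(BJ)/def2-SVP in the gas phase, in electronic energy, above the complex of the two partners. Right beside it stands a 34.9 kcal/mol barrier at ωB97M-V/def2-TZVP//B3LYP-D3(BJ)/def2-SVP in the gas phase, in electronic energy, above the complex of the two partners.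

Carry on along the path and take H7 and H8 once more, now with C4 and O3 in view. 99% into the stretch of the path in which the bonds change, the electronic energy at B3LYP-D3(BJ)/def2-SVP in the gas phase stands at 13.3 kcal/mol above the complex of the two partners; H7-C4 is 1.11 Å long (bond order 0.87), H8-O3 is 0.98 Å long (0.78), H7-C7 is 1.88 Å long (0.06), O8-H8 is 1.70 Å long (0.09).

At 99% of that stretch the path is not yet at its end: the energy there lies 10.9 kcal/mol above the minimum at the product end of the path. The calculation gives a 2.4 kcal/mol reaction energy at B3LYP-D3(BJ)/def2-SVP in the gas phase, in electronic energy, between the minima at the two ends of the path.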